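Which bonds have to be made and which broken? The labels in the reaction tell you: `C[C:7]#[N+:2][CH-:1]/[C:9](C)=[C:4](/c1c(F)c(F)c(F)c(F)c1F)[CH3:6]>>C/[CH:7]=[N:2]/[CH:1]=[C:9](/C)[C:4](c1c(F)c(F)c(F)c(F)c1F)=[CH2:6]`. As drawn, from left to right, this step is a [1,6] shift of hydrogen from a methyl group, cis to the dipole on the far carbon of the vinyl group, to the nitrile carbon of a C-vinyl nitrile ylide, giving a 2-azatriene. One bond forms, H6-C7, and one breaks, H6-C6. Now take the reactant atom by atom, starting at the receiving end. What does C7 carry? It bears a methyl group and a triple bond to N2, and N2 holds the formal positive charge. Next to N2 stands C1, with one hydrogen and the formal negative charge. C1 is singly bonded to C9, which bears a second methyl group and a double bond to C4. And C4? It carries the pentafluorophenyl ring and the methyl group of C6, and H6 is one of the three hydrogens on C6. Between C6 and C7 you count C4, C9, C1 and N2, a chain of four atoms. What is new in the product? C7 bears the former H6 beside its methyl group and has a double bond to N2, and neither N2 nor C1 holds a formal charge. C6-C4 rises to a double bond, and C6 is now a methylene end. C9-C1 rises to a double bond, and C4-C9 drops to a single bond. On geometries from B3LYP-D3(BJ)/def2-SVP throughout: electronic energies in the gas phase, with barriers from the reactant at its lowest located minimum. Between B3LYP/def2-SVP and B3LYP-D3(BJ)/def2-SVP this step's barrier moves by -1.7 kcal/mol: from 14.1 kcal/mol to 12.4 kcal/mol. The 166 steps of its class computed alike show -1.9 kcal/mol in the median for that change, eight of ten between -3.2 kcal/mol and -0.7 kcal/mol: this step lies inside that span. Take the barrier at B3LYP/def2-SVP of a next step computed alike and add the median of its class; the barrier at B3LYP-D3(BJ)/def2-SVP should lie within 1.3 kcal/mol of that: it held in eight of ten or more of these steps. Taken as it is, this step's barrier at B3LYP/def2-SVP misses the one at B3LYP-D3(BJ)/def2-SVP by 1.7 kcal/mol; once the median is added the distance is 0.2 kcal/mol (the sum: 12.2 kcal/mol): within the allowance. This step belongs to the 166 steps counted.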